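Which bonds change in each way this ring can come apart, and how high does each barrier come out?

Look at the reactant as drawn, `C/N=[C:11]1\[O:4][CH2:1][O:8][CH2:10]1`. It is a five-membered ring of three carbons and two oxygens. C11 lies in the ring and carries a double bond to an exocyclic nitrogen, and that nitrogen bears a methyl group. C11 has O4 on one side and C10 on the other. C1 is a methylene group between O4 and O8, and C10 is a methylene group between O8 and C11. Those two methylene groups hold all the ring's hydrogens, and each channel takes hydrogen from one of them.

The same reactant forks three ways. Channel 3 is drawn as `C/N=[C:11]1\[O:4][CH2:1][O:8][CH2:10]1>>C/N=[CH:11]/[CH:10]=[O:8].[O:4]=[CH2:1]`. Here C11-H10a forms, and C10-H10a, O8-C1 and C11-O4 break. C10-O8 rises to a double bond, and C1-O4 rises to a double bond. The ring is cut at two places, and the former H10a sits on C11 in the product. The product side holds two molecules, optimised together in one structure.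

Channel 2 is drawn as `C/N=C1/C[O:8][CH2:1][O:4]1>>C/N=C(/C[O+:8]=[CH-:1])[OH:4]`. O4-H1 forms, while C1-H1 and C1-O4 break, so the ring opens to one molecule. O8-C1 rises to a double bond as drawn, with formal charges on O8 and C1.

Channel 1 is drawn as `C/N=C1\OC[O:8][CH2:10]1>>C/N=C1\OC[O+:8]=[C-:10]1.[H][H]`. H10b-H10a forms, and C10-H10b and C10-H10a break, so C10 keeps neither of its hydrogens. The five-membered ring stays closed, C10-O8 rises to a double bond as drawn, and O8 and C10 carry formal charges. Here too the product side holds two molecules, optimised together in one structure.

Before any number, what would one guess from these drawings? The forecaster expected that channel 3 would have the lowest barrier, since it should give ordinary closed-shell molecules with no divalent carbon. The forecaster reasoned that oxygen donation should help channel 2. It thought that moving a hydrogen to oxygen while making a divalent carbon would be costly. The forecaster judged that channel 2 would come second. The forecaster reasoned that channel 1 would have the highest barrier, since a tight saddle point should be needed for H10b-H10a and nothing else should be gained.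

What follows is electronic energy at ωB97X-D3/def2-TZVP in the gas phase wherever nothing else is named, with each barrier counted from the reactant as the data set optimised it. The energies at ωB97X-D3/def2-TZVP are those of the data set of Grambow, Pattanaik and Green; the set checked for each saddle point that the motion of the imaginary mode fits the bonds that change and reports no path followed down from any of them; bond orders, charges and any energy named at B3LYP-D3(BJ)/def2-SVP are ours, on the data set's geometries. The blind forecast that the barriers would rise in the order channel 3, channel 2 and channel 1 holds as far as the calculation tells them apart: in rising order of the barrier in electronic energy at ωB97X-D3/def2-TZVP in the gas phase (above the reactant as the data set optimised it): channel 3, 85.8 kcal/mol, and channel 2, 86.5 kcal/mol, about the same; channel 1, 92.2 kcal/mol.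

What do the three saddle points look like? Charges are IAO charges and bond orders are Wiberg bond orders in the IAO basis, at B3LYP-D3(BJ)/def2-SVP on the data set's geometries. In channel 3 the reacting atoms form a ring of six atoms at the saddle point, and on average the four forming and breaking bonds stand at 51% of their change in bond order at the transition state of channel 3. Looking at C11-H10a, C11-H10a is further along than O8-C1 at the transition state of channel 3, and at the transition state of channel 3, C11-O4 is less advanced than C11-H10a. As for C10-H10a, at the transition state of channel 3, O8-C1 is less advanced than C10-H10a, and at the transition state of channel 3, C11-O4 is less advanced than C10-H10a.

Channel 2 has C1, H1 and O4 in a ring at its saddle point, with O8-C1 outside it, and on average the three forming and breaking bonds stand at 50% of their change in bond order at the transition state of channel 2. Channel 1 has C10, H10b and H10a in a ring at its saddle point, with C10-O8 outside it, and on average the three forming and breaking bonds stand at 52% of their change in bond order at the transition state of channel 1. C10-H10b and H10b-H10a are about equally far along at the transition state of channel 1.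

Now set the atoms that trade hydrogen side by side. The carbons that part with hydrogen show C10 with a charge of 0.20 e at the transition state of channel 3, C1 with a charge of -0.05 e at the transition state of channel 2 and C10 with a charge of -0.05 e at the transition state of channel 1. For the hydrogen moved between two heavy atoms, the calculation has H10a with a charge of 0.10 e at the transition state of channel 3 and H1 with a charge of 0.29 e at the transition state of channel 2. O4 appears as O4 with a charge of -0.43 e at the transition state of channel 3 and O4 with a charge of -0.45 e at the transition state of channel 2. The two hydrogens on C10 show H10b with a charge of 0.15 e at the transition state of channel 1 and H10a with a charge of -0.01 e.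

What may be said of the rivals? The barrier in electronic energy at ωB97X-D3/def2-TZVP in the gas phase (above the reactant as the data set optimised it) of channel 3 and that of channel 2 lie 0.7 kcal/mol apart, which counts as about the same. The barrier in electronic energy at ωB97X-D3/def2-TZVP in the gas phase (above the reactant as the data set optimised it) of channel 3 lies 6.4 kcal/mol below that of channel 1. No winner is named among these channels: the data set holds further channels from this reactant that are not told here.

Turning to the products, in rising order of the reaction energy in electronic energy at ωB97X-D3/def2-TZVP in the gas phase (between the two sides as the data set optimised them): channel 3, 23.4 kcal/mol; channel 2, 65.6 kcal/mol; channel 1, 77.8 kcal/mol.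

How evenly do the bonds change at each saddle point? The transition state is central in all three channels, and in rising order of the synchronicity at the transition state: channel 3, 0.73; channel 1, 0.95, and channel 2, 0.96, about the same.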